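How high is the barrier when this ring leaves its starting shape? The drawing comes first:

`c1(ccc(OC)c(c1)S(=O)([NH:5][C@@H:1]1[CH2:4][CH2:8][C@@H:7]([OH:6])[CH2:2][CH2:3]1)=O)-c1oc(C)nc1C`

The moving part is the six-membered ring C1-C3-C2-C7-C8-C4. C1 bears the sulfonamide nitrogen N5, which leads through the sulfonyl group to a benzene ring. On that benzene ring a methoxy group neighbours the sulfonyl, and an oxazole carrying two methyl groups stands opposite the methoxy. C7, across the ring from C1, bears the hydroxyl oxygen O6, and C2, C3, C4 and C8 are plain methylene carbons. The step is a cyclohexane ring leaving its chair. In the chair, N5 on C1 is axial and O6 on C7 is axial. The energies and geometries rest on OrbMol v2, a neural network potential.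

The forecaster read C1 and C7 as facing each other across the ring and took the two groups to lie on opposite faces, which made this the trans isomer in its less favoured diaxial chair. It took the bare cyclohexane ring as its baseline for both the crest and the end. It then reasoned that the nitrogen and the hydroxyl each suffered crowding from the axial hydrogens on the same face, the nitrogen more so under its heavy sulfonyl-aryl load, and that leaving the chair moved both towards flanking positions and released part of that strain. With the groups trans, it ruled out any bridging hydrogen bond between hydroxyl and sulfonyl in the twist-boat, and with it any large extra stabilisation. It allowed that the flexible sulfonamide arm might lose a little dispersion contact with the ring, offsetting the relief slightly, and it set the aryl and oxazole parts aside as too remote to matter. It therefore looked for a barrier slightly below that of the parent ring and an end energy slightly below the parent's as well.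

A chair stands at the start and a twist-boat at the end. Barriers start from the starting minimum, in gas-phase electronic energy. The opening question has its answer in a climb of 11.3 kcal/mol to the saddle point. One initial conformer lies behind the barrier. On the barrier the forecaster gave 9.8 kcal/mol, which is 1.5 kcal/mol too low. The end of the step can be read in the same way. Counted from the start, the final form is 5.9 kcal/mol higher. The guess for end minus start, 4.7 kcal/mol, lay 1.2 kcal/mol too low. The step as a whole also carries a return barrier of 5.4 kcal/mol. The ring's puckering amplitude reads 0.58 Å at the saddle, against 0.56 Å in the chair and 0.79 Å in the twist-boat. The potential was trained to match ωB97M-V in def2-TZVPD. Two limits bound this account. Whether this chair is the lower of the two was not computed. The step ends short of the other chair, which was not computed.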